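Look at the groups around the reacting atoms in this reaction: `O=[c:6]1[o:4][n:1][c:7]([CH2:8]c2ccc(-c3cccc(F)c3)cc2)[o:5]1>>O=[C:6]=[O:4].Fc1cccc(-c2ccc([CH2:8][N:1]=[C:7]=[O:5])cc2)c1`. The step drawn here, read from left to right, is a loss of carbon dioxide from a dioxazolone to an isocyanate (the Lossen type).

What do you see on the left? A five-membered ring, running C6, O4, N1, C7, O5 and closing back onto C6. C6 carries a carbonyl oxygen outside the ring and is bonded to both ring oxygens, O4 and O5. N1 stands between O4 and C7 and bears no substituent of its own, and N1-O4 is the one bond between nitrogen and oxygen in the molecule. What hangs on C7? The methylene carbon C8, the one substituent on that side of the ring. C8 carries two hydrogens and a phenyl ring. That phenyl ring bears, para to C8, a second phenyl ring, and this one has a fluorine meta to the link between the two rings. None of the bonds in these two rings changes, and the two hydrogens on C8 stay where they are. All three species are drawn neutral.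

Which bonds break? C8-C7, N1-O4 and C6-O5, three in all, and the five-membered ring is gone. What is new on the right? C8-N1 forms and C7-O5 rises to a double bond, giving the isocyanate `[O:5]=[C:7]=[N:1][CH2:8]c1ccc(-c2cccc(F)c2)cc1`: N1 now bears C8, and C7 bears N1 and O5 and nothing else. O4-C6 rises to a double bond, and C6 with O4 and its carbonyl oxygen is the carbon dioxide `O=C=O`.

Geometries from B3LYP-D3(BJ)/def2-SVP; on them electronic energies in the gas phase, barriers from the reactant at its lowest located minimum. This step's barrier reads 37.6 kcal/mol at B3LYP/def2-SVP and 37.1 kcal/mol at B3LYP-D3(BJ)/def2-SVP, a move by -0.5 kcal/mol. In its class, 132 steps computed alike, the same change comes to -0.3 kcal/mol in the median and to between -0.5 kcal/mol and -0.1 kcal/mol in eight of ten: this step lies at the lower edge of that span. In eight of ten or more of these steps the class's median, added to the barrier at B3LYP/def2-SVP, gave the barrier at B3LYP-D3(BJ)/def2-SVP to within 0.2 kcal/mol: on a next step of the class computed alike allow for that much. On this step itself 37.6 kcal/mol with the median added gives 37.3 kcal/mol, 0.2 kcal/mol from the 37.1 kcal/mol at B3LYP-D3(BJ)/def2-SVP: within that allowance.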